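`COC(=O)C[NH2+:5][BH3-:9].CC(=O)OC[CH:1]=[O:7]`

Two bonds form here, H5-O7 and H9-C1, and two break, H5-N5 and B9-H9; we write the reaction as drawn as `COC(=O)C[NH2+:5][BH3-:9].CC(=O)OC[CH:1]=[O:7]>>COC(=O)C[NH:5][BH2:9].CC(=O)OC[CH2:1][OH:7]`. As drawn, from left to right, this step is a transfer of two hydrogens from an amine borane to a carbonyl group.

Let us read the two partners on the left. In `COC(=O)C[NH2+:5][BH3-:9]` N5 carries a formal positive charge and B9 a formal negative one; H5 is one of the two hydrogens on N5, and H9 is one of the three on B9. The methylene on N5 bears a methyl ester group. In `CC(=O)OC[CH:1]=[O:7]` C1 is the carbon of an aldehyde group, double-bonded to O7, with an acetoxy group on the neighbouring methylene. C1 carries one hydrogen there and O7 carries none.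

On the right stand `COC(=O)C[NH:5][BH2:9]` and `CC(=O)OC[CH2:1][OH:7]`. H5 has moved from N5 to O7, and H9 from B9 to C1. C1-O7 drops to a single bond, C1 now carries two hydrogens and O7 carries one. N5 and B9 have both lost their formal charges. Each of the two travelling hydrogens gives up one bond and takes on another, so the board needs two columns, one for H5 and one for H9.

Two conventions go up in the corner of the board. Unless something else is named, an energy here is an electronic energy at B3LYP-D3(BJ)/def2-SVP in the gas phase and a barrier is counted from the complex of the two partners. Bond orders are Wiberg bond orders in the IAO basis.

Our columns hold H5 between N5 and O7, and H9 between B9 and C1. Where do these atoms stand on the climb? At 25% of the stretch of the path in which the bonds change, the electronic energy at B3LYP-D3(BJ)/def2-SVP in the gas phase is 6.9 kcal/mol above the complex of the two partners, with H5-O7 at 1.61 Å (bond order 0.12), H9-C1 at 1.70 Å (0.17), H5-N5 at 1.05 Å (0.76), B9-H9 at 1.25 Å (0.77).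

We keep the same atoms in view and go on to the saddle point. Where does the transition state lie? The transition state is reached at 44% of the stretch of the path in which the bonds change. What do the columns for H5 and H9 hold there? At 44% of the stretch of the path in which the bonds change, the electronic energy at B3LYP-D3(BJ)/def2-SVP in the gas phase is 9.6 kcal/mol above the complex of the two partners, with H5-O7 at 1.38 Å (bond order 0.28), H9-C1 at 1.36 Å (0.45), H5-N5 at 1.14 Å (0.60), B9-H9 at 1.39 Å (0.49).

And how high is the saddle point, taken as a barrier? The calculation finds a barrier that comes to 9.6 kcal/mol above the complex of the two partners, in electronic energy at B3LYP-D3(BJ)/def2-SVP in the gas phase. Beside it stands a barrier that comes to 14.0 kcal/mol above the complex of the two partners, in electronic energy at ωB97M-V/def2-TZVP//B3LYP-D3(BJ)/def2-SVP in the gas phase.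

Is this transition state early or late? Early or late is judged here by the bond orders: on average the four forming and breaking bonds have come 39% of their way at the transition state (early under 40%, late over 60%), which makes it early; the place on the way, in per cent of the stretch, is a second measure. Along the path the bonds change in one stage.

Now the far side of the saddle point. N5 and B9 stay on the board: how far do H5 and H9 stand from them further along, and how close to O7 and C1? At 99% of the stretch of the path in which the bonds change, the electronic energy at B3LYP-D3(BJ)/def2-SVP in the gas phase is 11.8 kcal/mol below the complex of the two partners, with H5-O7 at 0.97 Å (bond order 0.79), H9-C1 at 1.11 Å (0.88), H5-N5 at 1.86 Å (0.07), B9-H9 at 1.95 Å (0.06). The path goes on beyond the point at 99% of that stretch: the energy there is still 12.3 kcal/mol above the minimum at the product end of the path. The step carries a -24.1 kcal/mol reaction energy between the minima at the two ends of the path, in electronic energy at B3LYP-D3(BJ)/def2-SVP in the gas phase.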